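`COc1ccc(N=[C:7]=[N:6]C)cc1.[O:8]=[CH:1][OH:4]`

The bonds to be made and broken are N6-H4, C7-O8 and O4-H4, and you read them off this reaction: `COc1ccc(N=[C:7]=[N:6]C)cc1.[O:8]=[CH:1][OH:4]>>COc1ccc(/N=[C:7](/[NH:6]C)[O:8][CH:1]=[O:4])cc1`. As drawn, from left to right, this step is an addition of a carboxylic acid to a carbodiimide over a ring of six, giving the O-acylisourea.

What do you have on the left? Two molecules. One is `C[N:6]=[C:7]=Nc1ccc(OC)cc1`, the carbodiimide, and you will see N6-C7 drawn there as a double bond. N6 bears a methyl group. The other nitrogen on C7 bears a benzene ring, with a methoxy group para to that nitrogen. The second molecule is `[O:8]=[CH:1][OH:4]`, formic acid. In it, O8 is the carbonyl oxygen on C1, O4 is the hydroxyl oxygen, and H4 sits on O4. C1 bears one hydrogen atom beyond those two oxygens.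

Where does H4 end up? O4-H4 breaks and N6-H4 forms. The two ends of the carbodiimide differ, and the drawing puts H4 on the methyl end, with none on the nitrogen that bears the ring.

Which oxygen of the acid goes to C7? It is the carbonyl oxygen, O8: C7-O8 forms, and this new bond joins the two molecules. What happens to the bonds that remain at these atoms? N6-C7 drops to a single bond, O8-C1 drops to a single bond, and C1-O4 rises to a double bond.

On the right you have one molecule, `C[NH:6]/[C:7](=N/c1ccc(OC)cc1)[O:8][CH:1]=[O:4]`, the O-acylisourea, in which O8 links C7 to a formyl group.

The class is one in which two molecules become one; for both reaction energies the reactant side's energy is taken off the product side's: a difference between the separate, relaxed molecules of the two sides; everything here is at B3LYP-D3(BJ)/def2-SVP in the gas phase, the geometries and harmonic frequencies too. This step's reaction energy: -19.6 kcal/mol in electronic energy, -16.8 kcal/mol with zero-point energy; the correction is +2.8 kcal/mol. Zero-point energy is what vibrations hold even at absolute zero, and the correction is its change from the reactant side to the product side; two molecules end as one, so free motion has turned into further vibrations, and the product side holds more zero-point energy. Whatever the class, over 30,156 computed steps in which two molecules become one, the largest with 28 non-hydrogen atoms, the correction has a median of +4.5 kcal/mol, and four in five lie between +3.4 kcal/mol and +5.6 kcal/mol; where no class is known, the rule by the count of molecules serves: add 4.5 kcal/mol to the electronic reaction energy and keep a margin of 1.1 kcal/mol. That margin comes from the classes counted, most of them cycloadditions, and holds less often outside them. Counting this class alone, 71 steps give a median correction of +2.7 kcal/mol, four in five between +2.5 kcal/mol and +3.0 kcal/mol; this step lies inside that range. With the class known, add 2.7 kcal/mol to a further step's electronic reaction energy to get the one with zero-point energy, with a margin of 0.3 kcal/mol, and at least four in five of the counted corrections lie that near the median; the two margins come from how far the corrections scatter; the error of the level itself is in neither. Here the rule by the count of molecules yields -15.1 kcal/mol and the calculation -16.8 kcal/mol: a gap of 1.7 kcal/mol, outside that rule's margin of 1.1 kcal/mol. With the class known, -19.6 kcal/mol plus 2.7 kcal/mol comes to -16.9 kcal/mol, which leaves 0.1 kcal/mol to the computed -16.8 kcal/mol, inside the class's margin of 0.3 kcal/mol; the nearer estimate is the class's.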